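`CC[C:6]1=[CH:1][CH2:9]O[CH2:7]1>>CC[c:6]1[cH:1][cH:9]o[cH:7]1.[H][H]`

`Clc1ccccc1[C:6]1=[CH:1][CH2:9]O[CH2:7]1>>Clc1ccccc1-[c:6]1[cH:1][cH:9]o[cH:7]1.[H][H]`

Taken from left to right as drawn, the one reaction is a loss of dihydrogen from a five-membered ring (a 1,4-elimination across the ring) and so is the other.

The ethyl member and the 2-chlorophenyl member share one five-membered ring of four carbons and one oxygen. Its atoms in sequence are C6, C1, C9, the oxygen and C7. The left-hand side of each reaction is a single molecule, in which C6 and C1 carry the double bond of the ring, while C9 and C7, the two carbons bonded to the oxygen, each bear two hydrogens. The right-hand side of each reaction holds two molecules: a ring with two double bonds, and dihydrogen. The bonds H9-C9 and C7-H7 are gone on the right-hand side, and H9-H7 is the new bond there. With the ring of the right-hand side written in localised form, C1-C6 drops to a single bond, and C9-C1 and C6-C7 each rise to a double bond. The one group that is changed is the ethyl group of the ethyl member, which stands in the place of the 2-chlorophenyl group of the 2-chlorophenyl member. On each side of each reaction, this group is bonded to C6. C6 is an atom of C1-C6 and of C6-C7, and it is next to C7, the carbon bearing H7 on the left-hand side. C1 separates C6 from C9, the carbon bearing H9 on the left-hand side.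

Reactants and products keep the structures optimised at B3LYP-D3(BJ)/def2-SVP, at whichever level their energy is computed; what is compared throughout is the electronic reaction energy in the gas phase; two reaction energies within 1.0 kcal/mol of each other are too close to call; otherwise the more negative one is named as the lower; for both members the reaction energy is taken between the separate, relaxed molecules of the two sides, right-hand side less left-hand side.

For the reaction energy at B3LYP-D3(BJ)/def2-SVP the calculation returns 13.9 kcal/mol for the ethyl member and 12.8 kcal/mol for the 2-chlorophenyl member: a difference of 1.1 kcal/mol, and the 2-chlorophenyl member lies lower.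

At ωB97M-V/def2-TZVP the reaction energy of the ethyl member is 15.3 kcal/mol and that of the 2-chlorophenyl member 13.8 kcal/mol; the 2-chlorophenyl member's reaction energy is the lower of the two, by 1.5 kcal/mol.

The difference, the 2-chlorophenyl member's reaction energy less the ethyl member's, is what a formal exchange would cost or give: the 2-chlorophenyl member's reaction forwards together with the ethyl member's backwards.

Putting ωB97M-V/def2-TZVP in place of B3LYP-D3(BJ)/def2-SVP shifts the ethyl member's reaction energy by +1.4 kcal/mol and the 2-chlorophenyl member's by +1.0 kcal/mol: the difference goes from -1.1 kcal/mol to -1.5 kcal/mol, a change of 0.4 kcal/mol.

Within the class (213 counted pairs from 178 reactions), the median shift of a reaction energy is 1.5 kcal/mol in size, the median change of a difference 0.1 kcal/mol; eight in ten differences change by 0.3 kcal/mol or less; of 88 pairs with a lower member at B3LYP-D3(BJ)/def2-SVP, that member is still the lower at ωB97M-V/def2-TZVP in 83, the other one in none, and the call is too close in 5; that count includes this pair.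

Looking ahead to the next pair of this class, take the difference as it stands at B3LYP-D3(BJ)/def2-SVP and use that value at ωB97M-V/def2-TZVP: eight pairs out of ten stay within 0.3 kcal/mol; the ranking is kept in 83 of 88 ranked pairs; for a single reaction energy the median shift is 1.5 kcal/mol, two times the difference's 0.1 kcal/mol or more; what is measured is the change of level, not the error of either level.

This pair: a change of 0.4 kcal/mol in the difference, outside the 0.3 kcal/mol that covers eight pairs in ten; at B3LYP-D3(BJ)/def2-SVP as at ωB97M-V/def2-TZVP, the lower reaction energy belongs to the 2-chlorophenyl member.

How often such an estimate holds was counted on some computed cases of the class; for further cases it may hold less often.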